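`Fc1cccc([C@@H:6]2[CH:5]=[CH:8][O:4]2)c1`

Student: What happens to the bonds when this small ring opens, and how high is the climb?

Tutor: Let us begin with the bonds that have to change. O4-C6 breaks. O4-C8 rises to a double bond. C5-C6 rises to a double bond. C8-C5 drops to a single bond. That is the whole list, and no pair of atoms that stood apart on the left is joined on the right.

Here is the step as drawn, with the reacting atoms labelled: `Fc1cccc([C@@H:6]2[CH:5]=[CH:8][O:4]2)c1>>Fc1cccc(/[CH:6]=[CH:5]\[CH:8]=[O:4])c1`. The step drawn here, read from left to right, is a four-electron ring opening of a 2H-oxete.

Read the left side slowly. The small ring there has four members. Going round it from the oxygen, O4 is joined to C6, C6 to C5, C5 to C8, and C8 back to O4. The double bond of that ring is the one between C5 and C8. C6 carries one hydrogen and the benzene ring, and the fluorine on that benzene ring stands meta to C6. The benzene ring stays as drawn on both sides.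

Now read the right side. The small ring is gone. An open chain runs from the benzene ring through C6, C5 and C8 to O4, with double bonds at C5-C6 and O4-C8 and a single bond at C8-C5.

The drawing gives us the two sides, and the path between them is what we follow now. For that we need energies and bond orders, counted like this: what follows is electronic energy at B3LYP-D3(BJ)/def2-SVP in the gas phase wherever nothing else is named, with each barrier counted from the minimum at the reactant end of the path. In the same way, the bond orders are of Wiberg's kind, in the IAO basis.

Keep your eye on O4-C6: at 24% of the stretch of the path in which the bonds change the electronic energy at B3LYP-D3(BJ)/def2-SVP in the gas phase is 10.2 kcal/mol above the minimum at the reactant end of the path, with O4-C6 at 1.74 Å (bond order 0.76).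

How high is the top of the path? The calculation gives a barrier of 24.3 kcal/mol in electronic energy above the minimum at the reactant end of the path at B3LYP-D3(BJ)/def2-SVP in the gas phase. Beside it stands a barrier of 29.5 kcal/mol in electronic energy above the minimum at the reactant end of the path at ωB97M-V/def2-TZVP//B3LYP-D3(BJ)/def2-SVP in the gas phase.

Where does the transition state lie? The transition state lies at 65% of the stretch of the path in which the bonds change, and judged by how far the bond changes have come, the transition state is central.

And the bond that breaks, O4-C6: where does its change reach the halfway mark? O4-C6 is half changed at 61% of the stretch of the path in which the bonds change.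

Do the four bonds change in one stretch or in separate stages? Along the path the bonds change in one stage.

Next, look at O4-C6 again: at 98% of the stretch of the path in which the bonds change the electronic energy at B3LYP-D3(BJ)/def2-SVP in the gas phase is 11.2 kcal/mol above the minimum at the reactant end of the path, with O4-C6 at 2.29 Å (bond order 0.13).

The point at 98% of that stretch is not the path's end: its energy stands 41.6 kcal/mol above the minimum at the product end of the path. The step has a reaction energy of -30.4 kcal/mol in electronic energy between the minima at the two ends of the path at B3LYP-D3(BJ)/def2-SVP in the gas phase. This step's reaction energy is better taken from ωB97M-V/def2-TZVP, which on the same geometries gives -22.2 kcal/mol.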